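In `COc1ccc([C:9]2=[CH:1][C@H:5](C)[O:2][C:7](=O)[CH2:6]2)cc1>>COc1ccc([C:9](/[CH:1]=[CH:5]\C)=[CH2:6])cc1.O=[C:7]=[O:2]` two bonds have to break, C6-C7 and C5-O2, and no two atoms that stand apart in the reactant end up bonded to each other. The reactant `COc1ccc([C:9]2=[CH:1][C@H:5](C)[O:2][C:7](=O)[CH2:6]2)cc1` is a six-membered cyclic ester, and going round its ring one meets C9, C1, C5, O2, C7 and C6. C9 carries an aryl ring whose methoxy group stands para to the point of attachment, and it is joined by a double bond to C1. C5 carries a methyl group and one hydrogen and is a stereocentre; O2 is the ring oxygen of the ester, C7 is its carbonyl carbon, and C6 is a methylene group between C7 and C9.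

The two breaks cut the ring into two parts. One part is O2, C7 and the carbonyl oxygen, which leave as carbon dioxide, `O=[C:7]=[O:2]`, and O2-C7 rises to a double bond. The other is the chain of C6, C9, C1 and C5 with its substituents, `[CH2:6]=[C:9](/[CH:1]=[CH:5]\C)c1ccc(OC)cc1`, in which C6-C9 rises to a double bond, C1-C5 rises to a double bond and C9-C1 drops to a single bond. So the one double bond of the ring as drawn gives way to a diene, with the aryl ring on C9, a methylene end at C6 and the methyl group on C5 at the other end. The stereocentre at C5 is gone in the product, and the C1-C5 double bond is drawn cis, with C9 and the methyl group on the same side. Count the ring bonds and all six change: two break, three rise to double bonds and one drops to a single bond. Outside the ring, the aryl ring, the methoxy group, the methyl group and the carbonyl double bond on C7 stay as drawn.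

How high does the saddle point of this step stand? Energies are electronic, at B3LYP-D3(BJ)/def2-SVP; the barrier is counted from the minimum at the reactant end of the path; each number in a solvent rests on single points at the gas-phase geometries and is set against the gas phase; 0.5 kcal/mol or less counts as about the same. The calculation arrives at a barrier of 40.9 kcal/mol in the gas phase. For acetonitrile, the conductor-like model lowers the barrier by 4.5 kcal/mol; SMD lowers it by 3.5 kcal/mol. For toluene, the conductor-like model lowers the barrier by 2.3 kcal/mol; SMD lowers it by 1.6 kcal/mol. Of the two solvents in the conductor-like model, acetonitrile gives the lower barrier, by 2.2 kcal/mol. By charge is meant the IAO charge. The labelled atoms are the six ring atoms of the reactant as drawn, C9, C1, C5, O2, C7 and C6, and at them C6-C7 and C5-O2 break, C6-C9, C1-C5 and O2-C7 rise to double bonds, and C9-C1 drops to a single bond. The labelled atoms bear 0.20 e more charge, whatever its sign, at the transition state than at the reactant end of the path. In every 100 steps computed alike whose labelled atoms bear over 0.10 e more charge, signs aside, at the transition state, acetonitrile in the conductor-like model lowers the barrier in 62, raises it in 17 and leaves it about the same in 21: this step belongs to the 62 with the lower barrier; in SMD acetonitrile lowers this step's barrier.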